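Notes to self on `C[C:8](O)([CH:7]=O)[CH:2](C)C>>C[C:8](O)=[C:2](C)C.O=[CH2:7]`. Start with what sits where in `C[C:8](O)([CH:7]=O)[CH:2](C)C`. C8 is a fully substituted carbon: it carries a methyl group, a hydroxyl group, the aldehyde carbon C7 and the neighbouring carbon C2. C2 carries two methyl groups and the hydrogen H2. C7 is the formyl carbon, with its own hydrogen and a double bond to oxygen.

Now the products. `[CH2:7]=O` leaves with C7 and H2 in it, and `C[C:2](C)=[C:8](C)O` keeps C8 and C2. Reading the bonds off the drawings: C7-H2 forms, C2-H2 breaks, C8-C7 breaks, and C8-C2 rises to a double bond. The hydroxyl group stays on C8 throughout, and the methyl groups stay where they are. H2 has to cross from C2 to C7 while C7 detaches from C8. At the saddle point the reacting atoms C2, C8, C7 and H2 form a ring of four atoms.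

The saddle point and the minima on both sides were optimised at B3LYP-D3(BJ)/def2-SVP; every other level here is a single point on those same structures. Convention for these notes: barriers are counted from the minimum at the reactant end of the path; unless something else is named they are given in electronic energy, in the gas phase, at B3LYP-D3(BJ)/def2-SVP.

Questions to settle. How high is the climb out of the reactant minimum for this hydrogen transfer with loss of the formyl carbon? What does a change of level do to that number for this one saddle point? How does the energy balance between the two ends of the path come out at each level?

Shifts come ahead of the absolute values, taking the levels by name. With the same basis set, going from B3LYP-D3(BJ)/def2-SVP to B3LYP/def2-SVP//B3LYP-D3(BJ)/def2-SVP, in electronic energy in the gas phase, moves the barrier, counted from the minimum at the reactant end of the path, by 0.1 kcal/mol, which counts as about the same. Next level: going from B3LYP-D3(BJ)/def2-SVP to M06-2X/def2-TZVP//B3LYP-D3(BJ)/def2-SVP, in electronic energy in the gas phase, raises the barrier, counted from the minimum at the reactant end of the path, by 3.8 kcal/mol. And the remaining level: going from B3LYP-D3(BJ)/def2-SVP to ωB97M-V/def2-TZVP//B3LYP-D3(BJ)/def2-SVP, in electronic energy in the gas phase, raises the barrier, counted from the minimum at the reactant end of the path, by 3.8 kcal/mol.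

The barriers themselves, same order of levels: keeping the structures of the saddle point and of the minima on both sides as B3LYP-D3(BJ)/def2-SVP gave them, the barrier in electronic energy above the minimum at the reactant end of the path in the gas phase is 63.9 kcal/mol at B3LYP-D3(BJ)/def2-SVP, 63.9 kcal/mol at B3LYP/def2-SVP, 67.6 kcal/mol at M06-2X/def2-TZVP and 67.7 kcal/mol at ωB97M-V/def2-TZVP.

Then the energy balance of the step, one level per sentence. The geometry's own level yields a reaction energy of 21.1 kcal/mol in electronic energy between the minima at the two ends of the path at B3LYP-D3(BJ)/def2-SVP in the gas phase. The single point with the same basis set has a reaction energy of 20.1 kcal/mol in electronic energy between the minima at the two ends of the path at B3LYP/def2-SVP//B3LYP-D3(BJ)/def2-SVP in the gas phase. After that comes a reaction energy of 22.5 kcal/mol in electronic energy between the minima at the two ends of the path at M06-2X/def2-TZVP//B3LYP-D3(BJ)/def2-SVP in the gas phase. To close the set, the calculation finds a reaction energy of 23.7 kcal/mol in electronic energy between the minima at the two ends of the path at ωB97M-V/def2-TZVP//B3LYP-D3(BJ)/def2-SVP in the gas phase.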